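Let me look at what is drawn. The reactant is `CO[C:6]([CH2:8][C@H:2](C)[CH:5]=[CH2:3])=[CH2:4]`. C6 carries the methoxy group and a double bond to C4. C4 is a methylene end. C8 is a methylene link between C6 and C2. C2 carries the methyl group and a hydrogen, and it sits next to C5. C5 is double-bonded to C3, the other methylene end. I now have both reacting ends in view.

The change as drawn is `CO[C:6]([CH2:8][C@H:2](C)[CH:5]=[CH2:3])=[CH2:4]>>CO[C:6](=[CH2:8])[CH2:4][CH2:3]/[CH:5]=[CH:2]/C`. C3-C4 forms. C2-C8 breaks. C3-C5 drops to a single bond. C6-C4 drops to a single bond. C5-C2 rises to a double bond. C8-C6 rises to a double bond. The methoxy group stays on C6, and the methyl group stays on C2. The reacting atoms form a ring of six at the transition state. The new C5-C2 double bond can be E, as in `C=C(CC/C=C/C)OC`, or Z, as in `C=C(CC/C=C\C)OC`.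

That is the fork. All four paths make and break the same bonds, so I tell them apart by name: the boat E-alkene path, the boat Z-alkene path, the chair E-alkene path and the chair Z-alkene path. By boat and chair I mean that the six ring atoms lie roughly as in the boat or chair form of cyclohexane.

The forecaster reasoned that the ranking would come from the ring shape and the methyl group on C2. It reasoned that a chair would keep the six atoms staggered. It thought that a boat would stack the two allyl halves eclipsed, and that this would cost energy whatever the methyl group did. The forecaster expected a pseudo-equatorial methyl group to give the E-alkene and a pseudo-axial one to give the Z-alkene. It argued that the pseudo-axial methyl group would come under pressure from the ring, and that the Z-alkene path would lie higher within each ring shape. The forecaster expected that the barriers would rise in this sequence: chair E-alkene, chair Z-alkene, boat E-alkene, boat Z-alkene.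

Energies are given in electronic energy at ωB97M-V/def2-TZVP//B3LYP-D3(BJ)/def2-SVP in the gas phase and a barrier is counted from the reactant at its lowest located minimum, unless something else is named. The blind forecast that the barriers would rise in the order the chair E-alkene path, the chair Z-alkene path, the boat E-alkene path and the boat Z-alkene path holds: in rising order of the barrier in electronic energy above the reactant at its lowest located minimum at ωB97M-V/def2-TZVP//B3LYP-D3(BJ)/def2-SVP in the gas phase: the chair E-alkene path, 40.9 kcal/mol; the chair Z-alkene path, 43.3 kcal/mol; the boat E-alkene path, 46.3 kcal/mol; the boat Z-alkene path, 48.4 kcal/mol.

Now I walk to each transition state. By bond order is meant the Wiberg bond order in the IAO basis, at B3LYP-D3(BJ)/def2-SVP. I begin with a boat. C3-C4 at the transition state of the boat E-alkene path, 2.14 Å, is shorter than C2-C8, 2.18 Å, and C3-C4 has covered 45% of the way to its product bond order at the transition state of the boat E-alkene path. Then the second boat. C3-C4 at the transition state of the boat Z-alkene path, 2.21 Å, is longer than C2-C8, 2.16 Å, and C3-C4 has covered 41% of the way to its product bond order at the transition state of the boat Z-alkene path.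

Now a chair. C3-C4 at the transition state of the chair E-alkene path, 2.10 Å, is longer than C2-C8, 2.04 Å, and C3-C4 has covered 46% of the way to its product bond order at the transition state of the chair E-alkene path. I note the balance of the two bonds here: at the transition state of the chair E-alkene path, C2-C8 and C3-C4 are about equally far along. Then the second chair. C3-C4 at the transition state of the chair Z-alkene path, 2.06 Å, is shorter than C2-C8, 2.12 Å, and C3-C4 has covered 51% of the way to its product bond order at the transition state of the chair Z-alkene path. The same question again: at the transition state of the chair Z-alkene path, C2-C8 and C3-C4 are about equally far along. One word covers the position of all of them. The transition state is central in all four paths.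

I put the two chairs side by side. The chair E-alkene path is favoured over the chair Z-alkene path, of the paths computed. I want that gap as a number. The barrier in electronic energy above the reactant at its lowest located minimum at ωB97M-V/def2-TZVP//B3LYP-D3(BJ)/def2-SVP in the gas phase of the chair E-alkene path lies 2.4 kcal/mol below that of the chair Z-alkene path. The boats get the same treatment. The barrier in electronic energy above the reactant at its lowest located minimum at ωB97M-V/def2-TZVP//B3LYP-D3(BJ)/def2-SVP in the gas phase of the chair E-alkene path lies 5.4 kcal/mol below that of the boat E-alkene path. The barrier in electronic energy above the reactant at its lowest located minimum at ωB97M-V/def2-TZVP//B3LYP-D3(BJ)/def2-SVP in the gas phase of the chair E-alkene path lies 7.5 kcal/mol below that of the boat Z-alkene path.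

I check a second set of barrier figures. The calculation has a 34.9 kcal/mol barrier in electronic energy above the reactant at its lowest located minimum at B3LYP-D3(BJ)/def2-SVP in the gas phase on the chair E-alkene path. Beside it stands a 36.5 kcal/mol barrier in electronic energy above the reactant at its lowest located minimum at B3LYP-D3(BJ)/def2-SVP in the gas phase on the chair Z-alkene path. Next comes a 39.6 kcal/mol barrier in electronic energy above the reactant at its lowest located minimum at B3LYP-D3(BJ)/def2-SVP in the gas phase on the boat E-alkene path. Then comes a 41.6 kcal/mol barrier in electronic energy above the reactant at its lowest located minimum at B3LYP-D3(BJ)/def2-SVP in the gas phase on the boat Z-alkene path.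

Now I line up the transition states by bond. In rising order of the length of C3-C4 at the transition state: the chair Z-alkene path, 2.06 Å; the chair E-alkene path, 2.10 Å; the boat E-alkene path, 2.14 Å; the boat Z-alkene path, 2.21 Å. In rising order of the share of its change in bond order that C2-C8 has made at the transition state: the chair E-alkene path, 48%; the chair Z-alkene path, 54%, and the boat Z-alkene path, 55%, and the boat E-alkene path, 58%, about the same. In rising order of the length of C2-C8 at the transition state: the chair E-alkene path, 2.04 Å; the chair Z-alkene path, 2.12 Å; the boat Z-alkene path, 2.16 Å, and the boat E-alkene path, 2.18 Å, about the same.

Does the C2-C8 distance at the transition state go along with the barrier?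

Among the four paths, in every pair that differs in both, the lower barrier in electronic energy above the reactant at its lowest located minimum at ωB97M-V/def2-TZVP//B3LYP-D3(BJ)/def2-SVP in the gas phase goes with the shorter C2-C8 distance at the transition state; in one further pair the barrier differs though that distance does not.

Does the C3-C4 distance at the transition state go along with the barrier?

Among the four paths, in five of the six pairs that differ in both, the lower barrier in electronic energy above the reactant at its lowest located minimum at ωB97M-V/def2-TZVP//B3LYP-D3(BJ)/def2-SVP in the gas phase goes with the shorter C3-C4 distance at the transition state, in the other one with the longer.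

Now the reaction energies. In rising order of the reaction energy in electronic energy between the reactant and the product, each at its lowest located minimum at ωB97M-V/def2-TZVP//B3LYP-D3(BJ)/def2-SVP in the gas phase: the boat E-alkene path, -1.4 kcal/mol, and the chair E-alkene path, -1.4 kcal/mol, about the same; the boat Z-alkene path, 0.1 kcal/mol, and the chair Z-alkene path, 0.1 kcal/mol, about the same.

Does the reaction energy go along with the barrier?

Among the four paths, in three of the four pairs that differ in both, the lower barrier in electronic energy above the reactant at its lowest located minimum at ωB97M-V/def2-TZVP//B3LYP-D3(BJ)/def2-SVP in the gas phase goes with the lower reaction energy between the reactant and the product, each at its lowest located minimum, in the other one with the higher; in two further pairs the barrier differs though the reaction energy does not.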